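`C[N+:3](C)(C)[N-:4][C:5](=[O:6])[c:1]1ccc([N+](=O)[O-])cc1`

Notes on this step, for later. Three drawn bonds to keep track of: C1-N4 forms, C1-C5 breaks, N4-N3 breaks. The reaction as drawn:

`C[N+:3](C)(C)[N-:4][C:5](=[O:6])[c:1]1ccc([N+](=O)[O-])cc1>>C[N:3](C)C.O=[N+]([O-])c1cc[c:1]([N:4]=[C:5]=[O:6])cc1`

As drawn, from left to right, this step is a Curtius-type rearrangement of an N-acyl aminimide, the carbon group passing from the acyl carbon to nitrogen as the tertiary amine leaves.

Reading the left side: N3 carries three methyl groups and a formal plus charge. It is bonded to N4, which carries the formal minus charge. N4 is bonded to the acyl carbon C5, and C5 is double-bonded to O6. C5 sits on C1, a carbon of the six-membered ring, and the nitro group stands on the ring carbon opposite C1.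

Reading the right side: N3 has left as the neutral amine with its three methyl groups. N4 sits on C1 and is double-bonded to C5, and C5 holds O6 by a double bond. So C5-N4 rises to a double bond as well. Both products are drawn with neither the plus on N3 nor the minus on N4. C1 and N4 each stand in two of the three drawn changes: C1 trades C5 for N4 as its partner outside the ring, and N4 trades N3 for C1. C5 is bonded to N4 on both sides, as O6 is to C5.

Two conventions for later me. By bond order is meant the Wiberg bond order in the IAO basis. And what follows is electronic energy at B3LYP-D3(BJ)/def2-SVP in the gas phase wherever nothing else is named, with each barrier counted from the minimum at the reactant end of the path.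

Look at N4, which sits in both C1-N4 and N4-N3, and keep C1-C5 in view. At 24% of the stretch of the path in which the bonds change the electronic energy at B3LYP-D3(BJ)/def2-SVP in the gas phase is 28.7 kcal/mol above the minimum at the reactant end of the path, with C1-N4 at 2.11 Å (bond order 0.13), C1-C5 at 1.57 Å (0.81), N4-N3 at 1.89 Å (0.61).

Do the three bonds change together or one after the other? Along the path N4-N3 changes before C1-N4, and along the path C1-C5 lags behind N4-N3. At what point of the stretch does each bond stand at the midpoint of its change? N4-N3 reaches half of its change at 32% of the stretch of the path in which the bonds change, C1-N4 reaches half of its change at 52% of that stretch, and C1-C5 reaches half of its change at 50% of that stretch.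

The path runs in one stage. Where does the transition state lie? The transition state lies at 44% of the stretch of the path in which the bonds change. Judged by how far the bond changes have come at the transition state, 49% on average (under 40% early, over 60% late), the transition state is central; the per cent of the stretch says where it lies on the way, which is another measure. How do the three bonds compare there? N4-N3 is further along than C1-N4 at the transition state; at the transition state, C1-C5 is less advanced than N4-N3; and C1-C5 and C1-N4 are about equally far along at the transition state.

How high is that saddle point? The climb comes out as a barrier of 37.4 kcal/mol in electronic energy above the minimum at the reactant end of the path at B3LYP-D3(BJ)/def2-SVP in the gas phase, with a barrier of 41.2 kcal/mol in electronic energy above the minimum at the reactant end of the path at ωB97M-V/def2-TZVP//B3LYP-D3(BJ)/def2-SVP in the gas phase beside it.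

Past the saddle point, look at C1 and N4 again, and at the two partners N3 and C5 that they give up. At 99% of the stretch of the path in which the bonds change the electronic energy at B3LYP-D3(BJ)/def2-SVP in the gas phase is 2.1 kcal/mol below the minimum at the reactant end of the path, with C1-N4 at 1.42 Å (bond order 0.97), C1-C5 at 2.11 Å (0.05), N4-N3 at 2.69 Å (0.01). The point at 99% of that stretch is not the path's end: its energy stands 23.9 kcal/mol above the minimum at the product end of the path. The whole step carries a -26.0 kcal/mol reaction energy in electronic energy between the minima at the two ends of the path at B3LYP-D3(BJ)/def2-SVP in the gas phase.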